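How high is the barrier of this step, and which number do I mean when I say "the barrier"?

Start with the drawing: `Br[C:6]([CH:8]=[CH2:5])=[CH2:3].c1cncc(C[CH:4]=[O:1])c1>>Br[C:6]1=[CH:8][CH2:5][C@@H:4](Cc2cccnc2)[O:1][CH2:3]1`. In the first molecule the bromine sits on C6. C6 carries the methylene end C3 and is joined through C8 to the other methylene end, C5. In the second molecule C4 is the carbonyl carbon, double-bonded to O1, and it bears a methylene group linked to a pyridine ring. Two bonds form, C5-C4 and C3-O1, and a ring of six atoms closes. C8-C6 rises to a double bond, while C6-C3, C5-C8 and C4-O1 each drop to a single bond.

The step drawn here, read from left to right, is a hetero-Diels-Alder reaction of a diene with a heterodienophile.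

The transition state in question is the exo one, and its reacting atoms form a ring of six atoms.

What might one foresee from the structures alone? The forecaster reasoned that the bromine on C6 would do little to speed the step. The forecaster assumed that the pyridylmethyl group would stay a remote spectator. It thought the carbonyl lacked any activation, so it expected a barrier above that of an activated all-carbon cycloaddition. For the whole step, the forecaster reasoned that two pi bonds would be traded for two sigma bonds. One of these should be a strong carbon-oxygen single bond. It expected the loss of the carbonyl pi bond to be costly, which should hold back the energy released.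

Now to your second question: one saddle point can be quoted as several numbers, all of them correct, so we fix the terms first. The level is ωB97M-V/def2-TZVP//B3LYP-D3(BJ)/def2-SVP in the gas phase, the energies are given in electronic energy and a barrier is counted from the separated molecules, unless something else is named. On those terms, the calculation finds a 25.5 kcal/mol barrier at ωB97M-V/def2-TZVP//B3LYP-D3(BJ)/def2-SVP in the gas phase, in electronic energy, above the separated molecules. The blind forecast of 28.0 kcal/mol for the barrier in electronic energy above the separated molecules at ωB97M-V/def2-TZVP//B3LYP-D3(BJ)/def2-SVP in the gas phase came out 2.5 kcal/mol too high.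

Next, let us vary the level of theory. Level after level on the same structures (the saddle point and the minima on both sides, from B3LYP-D3(BJ)/def2-SVP), the barrier in electronic energy above the separated molecules in the gas phase reads 19.5 kcal/mol at B3LYP-D3(BJ)/def2-SVP, 23.3 kcal/mol at B3LYP-D3(BJ)/def2-TZVP, 21.4 kcal/mol at M06-2X/6-31G(d), 17.8 kcal/mol at PBE0-D3(BJ)/def2-SVP and 25.5 kcal/mol at ωB97M-V/def2-TZVP. Take the basis set first: with B3LYP-D3(BJ)/def2-SVP as the reference, B3LYP-D3(BJ)/def2-TZVP//B3LYP-D3(BJ)/def2-SVP gives a barrier, counted from the separated molecules, that is 3.8 kcal/mol higher, in electronic energy in the gas phase. Two other methods come next: with B3LYP-D3(BJ)/def2-SVP as the reference, M06-2X/6-31G(d)//B3LYP-D3(BJ)/def2-SVP gives a barrier, counted from the separated molecules, that is 1.9 kcal/mol higher, in electronic energy in the gas phase, and with B3LYP-D3(BJ)/def2-SVP as the reference, PBE0-D3(BJ)/def2-SVP//B3LYP-D3(BJ)/def2-SVP gives a barrier, counted from the separated molecules, that is 1.7 kcal/mol lower, in electronic energy in the gas phase.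

Last comes the medium, with two continuum models for each of two solvents. For the first solvent, at B3LYP-D3(BJ)/def2-SVP, in electronic energy, a conductor-like polarizable continuum model of acetonitrile in place of the gas phase raises the barrier, counted from the separated molecules, by 2.3 kcal/mol, and at B3LYP-D3(BJ)/def2-SVP, in electronic energy, the SMD (solvation model based on density) continuum model of acetonitrile in place of the gas phase raises the barrier, counted from the separated molecules, by 1.7 kcal/mol. For the second, at B3LYP-D3(BJ)/def2-SVP, in electronic energy, a conductor-like polarizable continuum model of toluene in place of the gas phase raises the barrier, counted from the separated molecules, by 1.2 kcal/mol, and at B3LYP-D3(BJ)/def2-SVP, in electronic energy, the SMD (solvation model based on density) continuum model of toluene in place of the gas phase moves the barrier, counted from the separated molecules, by 0.9 kcal/mol: the two values count as about the same.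

So where does the step lead? The step ends with a -29.9 kcal/mol reaction energy at ωB97M-V/def2-TZVP//B3LYP-D3(BJ)/def2-SVP in the gas phase, in electronic energy, between the separate, relaxed molecules of the two sides. The blind forecast of -14.0 kcal/mol for the reaction energy in electronic energy between the separate, relaxed molecules of the two sides at ωB97M-V/def2-TZVP//B3LYP-D3(BJ)/def2-SVP in the gas phase came out 15.9 kcal/mol too high. The path shows a -27.3 kcal/mol reaction energy at ωB97M-V/def2-TZVP//B3LYP-D3(BJ)/def2-SVP in the gas phase, in electronic energy, between the minima at the two ends of the path. The geometry's own method shows a -26.0 kcal/mol reaction energy at B3LYP-D3(BJ)/def2-SVP in the gas phase, in electronic energy, between the minima at the two ends of the path.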